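`CO[C@H:7]1[CH:6]=[C:2](C[Si](C)(C)C)[C:8]1=O`

Start with the groups on the ring atoms, and keep your eye on the labels. C7 carries a methoxy group and one hydrogen. C6, its neighbour, carries one hydrogen. C2 carries a trimethylsilylmethyl group and is joined to C6 by the drawn double bond. C8 is the carbonyl carbon, and it closes the ring by its bonds to C2 and C7. The ring is four-membered.

Here is the reaction as drawn: `CO[C@H:7]1[CH:6]=[C:2](C[Si](C)(C)C)[C:8]1=O>>CO/[CH:7]=[CH:6]\[C:2](C[Si](C)(C)C)=[C:8]=O`

As drawn, from left to right, this step is an electrocyclic ring opening of a cyclobutenone to a vinylketene.

What has to change? Read it off the two sides of the arrow. C8-C7 breaks. C6-C7 rises to a double bond. C8-C2 rises to a double bond. C2-C6 drops to a single bond.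

Now, what would you expect from these structures alone? The forecaster reasoned that all of this would happen in one motion through one transition state, so the path should run in a single stage. The forecaster expected a nearly balanced energy change overall, so the transition state should lie roughly midway. The forecaster mistakenly thought the methoxy group on C7 would turn outward (the drawn Z product requires an inward turn) and ease the breaking of C8-C7, and on that premise it expected a barrier below that of a ring without the group. The forecaster judged that this supposed help should be set against the usual cost of opening the ring.

Let us walk along the path and see.

What follows is electronic energy at B3LYP-D3(BJ)/def2-SVP in the gas phase wherever nothing else is named, with each barrier counted from the minimum at the reactant end of the path.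

Bond orders are Wiberg bond orders in the IAO basis.

Look at C8-C7, the ring bond between the carbonyl carbon and the carbon with the methoxy group: 2% into the stretch of the path in which the bonds change, the electronic energy at B3LYP-D3(BJ)/def2-SVP in the gas phase stands at 9.6 kcal/mol above the minimum at the reactant end of the path; C8-C7 is 1.66 Å long (bond order 0.85).

Stay with C8-C7: 49% into that stretch the energy stands at 31.3 kcal/mol; C8-C7 is 2.04 Å long (bond order 0.51).

At 49% of that stretch the path is not yet at its end: the energy there lies 34.7 kcal/mol above the minimum at the product end of the path.

The calculation gives a reaction energy of -3.4 kcal/mol in electronic energy between the minima at the two ends of the path at B3LYP-D3(BJ)/def2-SVP in the gas phase.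

Where does the transition state lie? The transition state comes at 60% of the stretch of the path in which the bonds change.

As to its position, the blind forecast that the transition state would be central does not hold: judged by how far the bond changes have come, the transition state is late.

How high is the top of the path? At the saddle point you meet a 32.9 kcal/mol barrier in electronic energy above the minimum at the reactant end of the path at B3LYP-D3(BJ)/def2-SVP in the gas phase.

Beside it stands a 37.0 kcal/mol barrier in electronic energy above the minimum at the reactant end of the path at ωB97M-V/def2-TZVP//B3LYP-D3(BJ)/def2-SVP in the gas phase.

For the height, the blind forecast of 25.0 kcal/mol for the barrier in electronic energy above the minimum at the reactant end of the path at B3LYP-D3(BJ)/def2-SVP in the gas phase came out 7.9 kcal/mol too low.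

And the shape of the path? The blind forecast that the path would run in one stage holds: the path runs in one stage.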